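The forecaster's first look falls on this drawing: `CO[C:8]1=[C:4](C(F)(F)F)[CH2:5][C:2](=O)[O:9][CH2:3]1>>CO[C:8]([C:4](C(F)(F)F)=[CH2:5])=[CH2:3].O=[C:2]=[O:9]`. The forecaster thought of the six-membered ring as the adduct of a diene with carbon dioxide.

As drawn, from left to right, this step is a retro-hetero-Diels-Alder loss of carbon dioxide from a 3,6-dihydro-2-pyranone to a diene.

I read the ring myself, atom by atom. Six ring atoms: C8, C4, C5, C2, O9 and C3. C8 bears the methoxy group. C4 bears the trifluoromethyl group. C2 carries the carbonyl oxygen. C8 and C4 share the ring double bond. C5 and C3 are the two methylene carbons. Two bonds break: C5-C2 and C3-O9. They lie on either side of the O9-C2 bond. C5-C4 rises to a double bond. C8-C3 rises to a double bond. C4-C8 drops to a single bond. O9-C2 rises to a double bond. The four carbons C3, C8, C4 and C5 stay joined as the diene. C2 leaves with both of its oxygens. That settles what must change. Now I need to know how hard it is, and what the halfway structure looks like.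

The forecaster reasoned that the ester carbon-oxygen bond and the carbon-carbon bond would both be strong. It expected the gain from the new conjugation to be modest. The forecaster concluded that this step would be a hard one. It then turned to the substituents. The forecaster reasoned that positive charge would build at C3 as C3-O9 stretched. It mistakenly expected C8 to relay that charge into the oxygen of the methoxy group; C8 is the middle carbon of the allyl unit, so resonance would share the charge with C4 instead. The forecaster argued that the trifluoromethyl group on C4 would disfavor positive charge near C5. It expected that group to add slightly to the barrier. The forecaster inferred that C3-O9 would run ahead of C5-C2. It expected both bonds to be stretched beyond bonding, with the fragments still short of separation. The forecaster pictured a recognizable ring at the transition state. It concluded that the transition state would be central between the two ends.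

Now I go to the computed structures. I take the carbon-oxygen bond next. The calculation has C3-O9 at 1.42 Å at the reactant end of the path, then C3-O9 at 2.15 Å at the transition state. The forecast of 2.15 Å for C3-O9 came out exactly right, which counts as a hit.

I move to the carbon-carbon bond. The optimised path has C5-C2 at 1.52 Å at the reactant end of the path, then C5-C2 at 1.75 Å at the transition state. The forecast of 2.02 Å for C5-C2 came out 0.27 Å too long.

Distances alone leave the electrons out, so I want bond orders and charges. Bond orders are Wiberg bond orders in the IAO basis and charges are IAO charges, at B3LYP-D3(BJ)/def2-SVP.

I begin with the diene. There I find a C5-C4 bond order of 1.27 at the transition state, beside a C8-C3 bond order of 1.39. The drawn ring double bond stands at a C4-C8 bond order of 1.34. On the departing carbon I read an O9-C2 bond order of 1.49.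

What about the charges at that departing pair? The ring oxygen carries -0.33 e on O9 at the reactant end of the path, then -0.41 e on O9 at the transition state. The carbonyl carbon carries 0.52 e on C2 at the reactant end of the path, then 0.53 e on C2 at the transition state.

How far have the two breaking bonds come? C3-O9 stands at 67% of its change in bond order, and C5-C2 stands at 35% of its change in bond order. The two breaking bonds have made 51% of their change in bond order on average. I note a synchronicity of 0.68 at the transition state. The blind forecast that the transition state would be central holds: this is a central transition state. Along the path the bonds change in one stage.

One question remains, and it is the energy. The level is ωB97M-V/def2-TZVP//B3LYP-D3(BJ)/def2-SVP in the gas phase and the energies are given in electronic energy with zero-point energy, unless something else is named; a barrier is counted from the reactant at its lowest located minimum.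

I take the balance of the two sides of the drawing. The calculation gives a reaction energy of -7.4 kcal/mol in electronic energy with zero-point energy between the separate, relaxed molecules of the two sides at ωB97M-V/def2-TZVP//B3LYP-D3(BJ)/def2-SVP in the gas phase.

Now the climb itself. The computed value is a barrier of 47.4 kcal/mol in electronic energy with zero-point energy above the reactant at its lowest located minimum at ωB97M-V/def2-TZVP//B3LYP-D3(BJ)/def2-SVP in the gas phase. The blind forecast of 38.0 kcal/mol for the barrier in electronic energy with zero-point energy above the reactant at its lowest located minimum at ωB97M-V/def2-TZVP//B3LYP-D3(BJ)/def2-SVP in the gas phase came out 9.4 kcal/mol too low.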